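The question is how high the barrier is for each of the two orientations of addition of the nitrile sulfide `[S-][N+]#Cc1ccc(Cl)cc1` across the vinyl group of `C=Cc1ncco1`, and in what their transition states differ.

In the nitrile sulfide, `Clc1ccc([C:4]#[N+:1][S-:5])cc1`, C4 carries the chlorophenyl group and is joined to N1 by a triple bond. N1 bears a positive formal charge and is joined to the terminal S5, which bears a negative one and has no further substituent. In the partner, `c1coc([CH:6]=[CH2:3])n1`, C6 carries the oxazole ring, while C3 is the bare methylene end of the double bond.

Each path forms two new bonds, and the two paths differ in which vinyl carbon goes to which end. In the substituted carbon at sulfur path, `Clc1ccc([C:4]#[N+:1][S-:5])cc1.c1coc([CH:6]=[CH2:3])n1>>Clc1ccc([C:4]2=[N:1][S:5][C@@H:6](c3ncco3)[CH2:3]2)cc1`, C4-C3 forms and S5-C6 forms. In the substituted carbon at carbon path, `Clc1ccc([C:4]#[N+:1][S-:5])cc1.c1coc([CH:6]=[CH2:3])n1>>Clc1ccc([C:4]2=[N:1][S:5][CH2:3][C@@H:6]2c2ncco2)cc1`, C4-C6 forms and S5-C3 forms. On both paths C4-N1 drops to a double bond and the vinyl double bond drops to a single bond. Each product holds a five-membered ring: `Clc1ccc(C2=NS[C@@H](c3ncco3)C2)cc1` on one path and `Clc1ccc(C2=NSC[C@@H]2c2ncco2)cc1` on the other.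

The forecaster reasoned that joining C4 to C6 would press the chlorophenyl group against the oxazole ring at the forming bond. It reasoned that joining C4 to C3 would keep the two substituted centres apart. It thought that the frontier orbitals of the vinyl group would have their larger lobes on C3. It argued that C4 would be the better acceptor site and S5 the better donor site, and that the large lobes would therefore meet in C4-C3. The soft sulfur S5 should then close onto C6, and the adjacent oxazole ring should help that centre. The forecaster expected that the substituted carbon at sulfur path would have the lower barrier.

What follows is electronic energy at ωB97M-V/def2-TZVP on geometries from B3LYP-D3(BJ)/def2-SVP in the gas phase wherever nothing else is named, with each barrier counted from the separated molecules. The blind forecast that the substituted carbon at sulfur path would have the lower barrier does not hold: the barrier in electronic energy above the separated molecules at ωB97M-V/def2-TZVP//B3LYP-D3(BJ)/def2-SVP in the gas phase on the substituted carbon at sulfur path, 6.8 kcal/mol, and that on the substituted carbon at carbon path, 6.3 kcal/mol, are about the same.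

Set side by side, the barrier in electronic energy above the separated molecules at ωB97M-V/def2-TZVP//B3LYP-D3(BJ)/def2-SVP in the gas phase of the substituted carbon at carbon path and that of the substituted carbon at sulfur path lie 0.5 kcal/mol apart, which counts as about the same. The substituted carbon at carbon path and the substituted carbon at sulfur path lie too close to name a winner.

What do the transition states themselves look like? By bond order is meant the Wiberg bond order in the IAO basis, by charge the IAO charge, at B3LYP-D3(BJ)/def2-SVP. The transition state is early in both paths. C4-C3 stands at 29% of its change in bond order at the transition state of the substituted carbon at sulfur path, and S5-C6 stands at 20% of its change in bond order. Turning to the other orientation, C4-C6 stands at 29% of its change in bond order at the transition state of the substituted carbon at carbon path, and S5-C3 stands at 37% of its change in bond order.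

The charges come next. C4 carries the chlorophenyl group on both paths, and for this atom the charge on C4 at the transition state of the substituted carbon at sulfur path, 0.11 e, and that at the transition state of the substituted carbon at carbon path, 0.11 e, are about the same. At the sulfur end, the charge on S5 at the transition state of the substituted carbon at sulfur path, 0.04 e, is more negative than that at the transition state of the substituted carbon at carbon path, 0.09 e. The two vinyl carbons show a charge of -0.29 e on C3 at the transition state of the substituted carbon at sulfur path and a charge of -0.15 e on C6. On the other path the same two carbons show a charge of -0.27 e on C3 at the transition state of the substituted carbon at carbon path and a charge of -0.20 e on C6.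

From the transition states each path runs on to its product, and the reaction energy in electronic energy between the separate, relaxed molecules of the two sides at ωB97M-V/def2-TZVP//B3LYP-D3(BJ)/def2-SVP in the gas phase on the substituted carbon at sulfur path, -51.1 kcal/mol, is lower than that on the substituted carbon at carbon path, -49.9 kcal/mol.

How far does the comparison of barriers hang on the method used for the energies? The barrier in electronic energy above the separated molecules at B3LYP-D3(BJ)/def2-SVP in the gas phase on the substituted carbon at sulfur path, 1.9 kcal/mol, and that on the substituted carbon at carbon path, 2.1 kcal/mol, are about the same.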